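`CC(C)C[C:6]1=[C:5](F)[C:3](=[O:7])[C:1](=[O:2])[O:9]1`

C1 bears the carbonyl oxygen O2 and stands between the ring oxygen O9 and C3, which bears the carbonyl oxygen O7. C5, next to C3, carries fluorine. C6, bonded to O9, carries the isobutyl group. The ring of the reactant has five atoms. The step is drawn as `CC(C)C[C:6]1=[C:5](F)[C:3](=[O:7])[C:1](=[O:2])[O:9]1>>CC(C)C[C:6]([C:5](F)=[C:3]=[O:7])=[O:9].[C-:1]#[O+:2]`. The step drawn here, read from left to right, is a loss of carbon monoxide from a furan-2,3-dione to an alpha-oxoketene. The bonds O9-C1 and C1-C3 break, so C1 leaves with O2 as carbon monoxide.

From these structures, the forecaster expected the departure of so stable a small molecule to ease the barrier. It expected the fluorine on C5 to have a small effect on that barrier. It thought the isobutyl group a spectator. For the overall change, the forecaster reasoned that the new carbon-oxygen triple bond and a new ketone double bond would repay the two broken bonds. It reasoned that a ketene would be a high-energy group and that the lost conjugation around the ring would cost something. The forecaster concluded that the electronic change should be uphill.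

How high, then, is the saddle point, and counted from where? What follows is electronic energy at ωB97M-V/def2-TZVP on geometries from B3LYP-D3(BJ)/def2-SVP in the gas phase, with each barrier counted from the reactant at its lowest located minimum, wherever nothing else is named. The calculation finds for this step a barrier that comes to 31.4 kcal/mol above the reactant at its lowest located minimum, in electronic energy at ωB97M-V/def2-TZVP//B3LYP-D3(BJ)/def2-SVP in the gas phase. The blind forecast of 31.0 kcal/mol for the barrier in electronic energy above the reactant at its lowest located minimum at ωB97M-V/def2-TZVP//B3LYP-D3(BJ)/def2-SVP in the gas phase was 0.4 kcal/mol too low, which counts as a hit.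

The path itself begins at a minimum of its own. Counted from there, the same saddle point gives a barrier that comes to 30.4 kcal/mol above the minimum at the reactant end of the path, in electronic energy at ωB97M-V/def2-TZVP//B3LYP-D3(BJ)/def2-SVP in the gas phase.

The next variation keeps the geometries and changes the method of the energy. The barrier in electronic energy above the reactant at its lowest located minimum in the gas phase, always with the saddle point and the minima on both sides as optimised at B3LYP-D3(BJ)/def2-SVP, comes to 32.0 kcal/mol at B3LYP-D3(BJ)/def2-SVP, 30.4 kcal/mol at B3LYP-D3(BJ)/6-31G(d), 33.5 kcal/mol at M06-2X/6-31G(d) and 31.4 kcal/mol at ωB97M-V/def2-TZVP. Starting from the geometry's own level, in electronic energy in the gas phase, the change from B3LYP-D3(BJ)/def2-SVP to B3LYP-D3(BJ)/6-31G(d)//B3LYP-D3(BJ)/def2-SVP lowers the barrier, counted from the reactant at its lowest located minimum, by 1.6 kcal/mol. On the other side, in electronic energy in the gas phase, the change from B3LYP-D3(BJ)/def2-SVP to M06-2X/6-31G(d)//B3LYP-D3(BJ)/def2-SVP raises the barrier, counted from the reactant at its lowest located minimum, by 1.5 kcal/mol.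

Continuum models of two media come last, each in two forms. For the first medium, the barrier, counted from the reactant at its lowest located minimum, rises by 1.9 kcal/mol on the way from the gas phase into a conductor-like polarizable continuum model of toluene, at B3LYP-D3(BJ)/def2-SVP, in electronic energy, and the barrier, counted from the reactant at its lowest located minimum, rises by 3.2 kcal/mol on the way from the gas phase into the SMD (solvation model based on density) continuum model of toluene, at B3LYP-D3(BJ)/def2-SVP, in electronic energy. For the second medium, the barrier, counted from the reactant at its lowest located minimum, rises by 3.6 kcal/mol on the way from the gas phase into a conductor-like polarizable continuum model of acetonitrile, at B3LYP-D3(BJ)/def2-SVP, in electronic energy, and the barrier, counted from the reactant at its lowest located minimum, rises by 5.2 kcal/mol on the way from the gas phase into the SMD (solvation model based on density) continuum model of acetonitrile, at B3LYP-D3(BJ)/def2-SVP, in electronic energy.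

What remains is where the step leads. The products show a reaction energy of 22.0 kcal/mol between the separate, relaxed molecules of the two sides, in electronic energy at ωB97M-V/def2-TZVP//B3LYP-D3(BJ)/def2-SVP in the gas phase. The blind forecast of 10.0 kcal/mol for the reaction energy in electronic energy between the separate, relaxed molecules of the two sides at ωB97M-V/def2-TZVP//B3LYP-D3(BJ)/def2-SVP in the gas phase was 12.0 kcal/mol too low. The path shows a reaction energy of 19.2 kcal/mol between the minima at the two ends of the path, in electronic energy at ωB97M-V/def2-TZVP//B3LYP-D3(BJ)/def2-SVP in the gas phase. The same two ends show a reaction energy of 24.9 kcal/mol between the minima at the two ends of the path, in electronic energy at B3LYP-D3(BJ)/def2-SVP in the gas phase.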